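`CC1=N[NH:6][CH2:4][C:1](C)=C1`

C1-H4, C4-H4 and C4-C1 are the bonds to be made and broken in `CC1=N[NH:6][CH2:4][C:1](C)=C1>>[H]/[C-:4]=[NH+:6]/N=C(C)\C=[CH:1]\C`. A class here gathers steps in which the same bonds change; in this step a carbon-hydrogen bond forms, a carbon-carbon bond breaks, a carbon-hydrogen bond breaks and a carbon-nitrogen single bond becomes a double bond; its fellow members are steps that start from one molecule, from two public data sets, recomputed here. The class takes in which changing bonds share an atom and leaves out all else in a structure; in size the members go up to 10 non-hydrogen atoms.

What is the reactant? It is one neutral molecule, a six-membered ring of four carbons and two adjacent nitrogens. N6 bears a hydrogen and is joined to the second ring nitrogen. That nitrogen has a double bond to a ring carbon with a methyl group, and this carbon is joined to a ring carbon with one hydrogen.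

What sits at the reacting atoms? C4 is a methylene carbon, bearing H4 and a second hydrogen, and it stands between N6 and C1. C1 bears a methyl group and has a double bond to the ring carbon with one hydrogen.

Which changes link the two structures? C4-C1 breaks, and the ring opens. C4-H4 breaks and C1-H4 forms. C4-N6 rises to a double bond. At the saddle point C1, C4 and H4 form a three-membered ring, and N6 lies outside it.

What is new in the product? It is an open chain. C1 bears the former H4 beside its methyl group. C4 is the end of the chain, with one hydrogen and a formal negative charge, and N6 keeps its hydrogen and carries a formal positive charge.

Measured from the minimum at the reactant end of the path, the two barriers share one level, B3LYP-D3(BJ)/def2-SVP in the gas phase, which also gave geometries and harmonic frequencies; in this class one molecule passes through the saddle point. The energy that vibrations keep at absolute zero, the zero-point energy, differs between starting point and saddle point: that difference is added to the electronic barrier. For this step the calculation gives 84.0 kcal/mol in electronic energy and 79.1 kcal/mol with zero-point energy: its correction is -4.9 kcal/mol. Four in five of 89 counted steps of the class show a correction from -5.6 kcal/mol to -4.2 kcal/mol, median -5.0 kcal/mol; this step's correction lies inside that range. Taking 5.0 kcal/mol off the electronic barrier of each of these steps gave the one with zero-point energy to within 0.8 kcal/mol in at least four cases in five: the margin to keep. Applied here the rule yields 79.0 kcal/mol, the calculation 79.1 kcal/mol; that leaves 0.1 kcal/mol, which is inside the margin.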